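`FC(F)(F)[C:8]#[N+:4][O-:2].CS[CH:7]=[CH2:6]`

Notes for later, straight from the drawing, where a trifluoromethyl group stands on C8 and a methylthio group stands on C7: `FC(F)(F)[C:8]#[N+:4][O-:2].CS[CH:7]=[CH2:6]>>CS[C@H:7]1[C:8](C(F)(F)F)=[N:4][O:2][CH2:6]1`.

Take the partners one at a time. `[O-:2][N+:4]#[C:8]C(F)(F)F` is a nitrile oxide, a chain of three atoms: C8, N4, O2. C8 carries no hydrogen; its two neighbours are N4, through a triple bond, and the carbon of the trifluoromethyl group. N4 bears a formal plus charge, and O2, at the far end of the chain, bears a formal minus charge. `[CH2:6]=[CH:7]SC` has one double bond, C7-C6. C7 holds one hydrogen and the sulfur, and the sulfur holds a methyl group. C6 is a plain methylene end with two hydrogens and no other group.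

Now pair the ends. The chain has two termini, C8 and O2, and the alkene has two carbons, C7 and C6. As drawn, C8 goes to C7 and O2 goes to C6, so the carbon with the trifluoromethyl group ends up bonded to the carbon with the sulfur. Two bonds form in this step, and at the saddle point the reacting atoms form a ring of five atoms.

The product is `CS[C@@H:7]1[CH2:6][O:2][N:4]=[C:8]1C(F)(F)F`. Walk round its ring of five atoms: O2, N4, C8, C7, C6, and back to O2. N4 and C8 share a double bond, and the formal charges on N4 and O2 are gone. C6 is now a methylene between O2 and C7. C7 has four different neighbours (hydrogen, sulfur, C8, C6), so it is a stereocentre, and the two substituents stand on adjacent ring carbons. Neither the trifluoromethyl group nor the methylthio group has a bond on the list of changes.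

How high is the barrier to this ring?

No structure was relaxed in a solvent: each number there rests on single points at the gas-phase geometries and is set against the gas phase; energies are electronic, at B3LYP-D3(BJ)/def2-SVP, the barrier counted from the complex of the two partners; 0.5 kcal/mol or less counts as about the same.

For this step the calculation gives a barrier of 16.4 kcal/mol in the gas phase.

Acetonitrile lowers the barrier by 0.6 kcal/mol in the conductor-like model and lowers it by 0.7 kcal/mol in SMD.

Toluene lowers the barrier by 0.4 kcal/mol in the conductor-like model and lowers it by 0.1 kcal/mol in SMD: both count as about the same as in the gas phase.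

Between the two solvents in the conductor-like model the barrier differs by 0.2 kcal/mol, which counts as about the same.

The charges are IAO charges.

The labelled atoms are the chain C8, N4 and O2 of the nitrile oxide and the alkene carbons C7 and C6 of the sulfide: C8-C7 and O2-C6 form, C8-N4 drops to a double bond, and C7-C6 drops to a single bond.

At the transition state the labelled atoms bear 0.25 e less charge, signs aside, than at the reactant end of the path.

In every 100 steps computed alike whose labelled atoms bear over 0.10 e less charge, signs aside, at the transition state, acetonitrile in the conductor-like model lowers the barrier in 31, raises it in 34 and leaves it about the same in 35: this step belongs to the 31 with the lower barrier; in SMD acetonitrile lowers this step's barrier.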